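`[H]/[N:7]=[C:2](\N)[CH2:5][CH:6](N=C)[CH3:3]`

In step 1 N7-Ha forms and Ha-C3 and C5-C6 break. What that leaves behind is two small unsaturated molecules where there was one, and I like to go over the drawing atom by atom with a pencil to see how. The starting molecule is `[H]/N=C(\N)CC(C)N=C`, with labels `[H]/[N:7]=[C:2](\N)[CH2:5][CH:6]([N:8]=[CH2:10])[CH3:3]`. At one side sits an amidine: the carbon C2 has a double bond to the nitrogen N7 and carries an amino group as well. C2 is tied to the methylene carbon C5, and C5 to the methine carbon C6. C6 carries two other things: the methyl carbon C3, one of whose hydrogens is Ha, and the nitrogen N8, which is doubly bonded to the terminal methylene carbon C10.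

Counting round from N7 gives N7, C2, C5, C6, C3 and Ha. That is six atoms, and the reacting atoms form a ring of six at the saddle point. In the products the neighbouring bonds of that ring are drawn differently too: C6-C3 rises to a double bond, C2-C5 rises to a double bond, and C2-N7 drops to a single bond.

The two products are `C=CN=C` and `C=C(N)N`, with labels `[N:8](=[CH2:10])[CH:6]=[CH2:3]` and `N[C:2]([NH2:7])=[CH2:5]`. The former is a chain of four heavy atoms, C3, C6, N8 and C10, with a carbon-carbon double bond at one side and the carbon-nitrogen double bond, untouched, at the other. The latter is an ethene with two amino groups on one carbon, C2. N7 is one of the two amino nitrogens and bears Ha, and C5 is the bare methylene end.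

How far has each of the three bonds come at the saddle point? A word on the measures before any of them is used: the bond orders are of Wiberg's kind, in the IAO basis and the charges are IAO charges, at B3LYP-D3(BJ)/def2-SVP on the data set's geometries. The computed geometry has 1.19 Å for N7-Ha and 1.54 Å for Ha-C3 and 2.05 Å for C5-C6 at the saddle point of step 1. By bond order it shows an N7-Ha bond order of 0.58, an Ha-C3 bond order of 0.33 and a C5-C6 bond order of 0.49. Round the remainder of the ring come a C6-C3 bond order of 1.34, a C2-C5 bond order of 1.29 and a C2-N7 bond order of 1.36.

An atom keeps its label through the whole chain. Among like atoms of a molecule, which one carries a label on is our convention, no finding.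

The second step has these two fragments as its reactants and puts them together another way round. In step 2 Ha-C10 and C5-N8 form and N7-Ha breaks. On the reactant side Ha is on the amino nitrogen N7 of `[CH2:5]=[C:2](N)[NH2:7]`, and C5 is that molecule's methylene end. In `C=CN=C` the nitrogen N8 and the methylene carbon C10 share the double bond. Counting round gives N7, C2, C5, N8, C10 and Ha. The reacting atoms form a ring of six at this saddle point too. In the product the neighbouring bonds are redrawn: C2-N7 rises to a double bond, C2-C5 drops to a single bond, and C10-N8 drops to a single bond.

The product is `[H]/N=C(/N)CN(C)C=C`, with labels `[H]/[N:7]=[C:2](/N)[CH2:5][N:8]([CH3:10])[CH:6]=[CH2:3]`. It has an amidine at C2, with the double bond to N7 and the amino group. C5 is a methylene between C2 and N8. N8 is an amine nitrogen with three carbon neighbours: C5, the methyl carbon C10, which bears Ha, and C6 of a vinyl group. The double bond between C6 and C3 is drawn alike on both sides of this step.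

Where do the three bonds stand at this saddle point? The optimised structure has 1.42 Å for Ha-C10 and 2.03 Å for C5-N8 and 1.27 Å for N7-Ha at the saddle point of step 2. Its bond orders are an Ha-C10 bond order of 0.42, a C5-N8 bond order of 0.46 and an N7-Ha bond order of 0.49. The other three bonds of the ring show a C2-N7 bond order of 1.30, a C2-C5 bond order of 1.35 and a C10-N8 bond order of 1.36.

From the first structure to the last, by the labels: Ha-C10 and C5-N8 are there at the end and were not at the start; Ha-C3 and C5-C6 were there at the start and are not at the end; N7-Ha forms and breaks again on the way.

Some things stay open. Which other ways of joining these two fragments are there, and how high do their saddle points lie? Is the saddle point of each step truly tied to the two sides drawn for it?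

Now the energies.

At B3LYP-D3/TZVP in the gas phase, all energies are electronic energies, without zero-point or thermal corrections; a barrier counts from the side before its step, each molecule optimised on its own. Bond orders and charges are ours, at B3LYP-D3(BJ)/def2-SVP on the RGD1 data set's geometries; the energies, at B3LYP-D3/TZVP, are the set's own; it tied each saddle point to its reaction by a trained classifier and reports no path followed from any of them at a DFT level.

One thing has to be clear before heights are stacked on each other.

Each step is an entry of its own in the data set; we have joined them: one entry's product side is the next entry's reactant side, and its energies in the two entries agree within 0.05 kcal/mol. Whether a molecule would take this road, the numbers do not say. Step by step, in kcal/mol from the starting molecule, a minus sign for below: barrier 54.5, saddle point 54.5, products 29.0; barrier 38.1, saddle point 67.1, product 4.3.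

On how one of these heights is made: the products of step 1 lie 29.0 kcal/mol above the starting molecule; step 2's barrier is 38.1 kcal/mol; so its saddle point lies 67.1 kcal/mol above the starting molecule. As to the top: the highest point of this chain is the saddle point of step 2, 67.1 kcal/mol above the starting molecule. As to the rise: the largest rise from a point of this chain to a later saddle point is 67.1 kcal/mol, from the starting molecule to the saddle point of step 2. As to the last structure: this chain ends 4.3 kcal/mol above the starting molecule. For the two fragments in the middle, from the products of step 1 the way back is lower than the way on: 25.6 kcal/mol back over step 1's saddle point, 38.1 kcal/mol on over step 2's. With the two measures set side by side: the largest barrier is step 1's, 54.5 kcal/mol; the largest rise, 67.1 kcal/mol, runs from the starting molecule to step 2's saddle point: judged by electronic energy, no step of this chain is called the slowest.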